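The groups at the reacting atoms can be read straight off the drawn reaction, `[CH:2]#[N+:3][S-:9].c1csc([CH:7]=[O:1])c1>>c1csc([C@H:7]2[S:9][N:3]=[CH:2][O:1]2)c1`. As drawn, from left to right, this step is a 1,3-dipolar cycloaddition of a nitrile sulfide to a carbonyl group. The nitrile sulfide `[CH:2]#[N+:3][S-:9]` is a chain of three heavy atoms. Its carbon end, C2, bears one hydrogen and is triple-bonded to N3. N3 carries the formal positive charge and is bonded to S9, the sulfur end, which carries the formal negative charge. The aldehyde `c1csc([CH:7]=[O:1])c1` has its reacting atoms in the carbonyl group. C7 bears one hydrogen and a thiophene ring, attached through the ring carbon next to the thiophene sulfur, and is double-bonded to O1. That thiophene sulfur carries no label, and S9 is the only sulfur atom that takes part in the bond changes.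

The two ends of the nitrile sulfide add across the carbonyl group. The carbon end meets the carbonyl oxygen: C2-O1 forms. The sulfur end meets the carbonyl carbon: S9-C7 forms. Two bonds form and none breaks. C2-N3, a triple bond in the reactant, is a double bond in the product, and O1-C7 drops to a single bond.

New in the product, `c1csc([C@H:7]2[S:9][N:3]=[CH:2][O:1]2)c1`, is a five-membered ring of O1, C2, N3, S9 and C7. C2 now bears its hydrogen, O1 and the double bond to N3. C7 now bears hydrogen, the thiophene ring, O1 and S9; these are four different substituents, so C7 is a stereocentre, and one configuration is drawn. The formal charges on N3 and S9 are gone.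

Barriers from the separated molecules, in electronic energy, in the gas phase, on geometries optimised at B3LYP-D3(BJ)/def2-SVP. Between B3LYP-D3(BJ)/def2-SVP and ωB97M-V/def2-TZVP this step's barrier moves by +3.8 kcal/mol: from 4.2 kcal/mol to 8.0 kcal/mol. For that change the class's median is +2.8 kcal/mol over 42 steps computed alike; eight of ten lie between +2.0 kcal/mol and +3.9 kcal/mol; this step lies inside that span. Add the class's median to a barrier at B3LYP-D3(BJ)/def2-SVP: in eight of ten or more of these steps the sum lay within 1.1 kcal/mol of the barrier at ωB97M-V/def2-TZVP; on a next step of the class allow for as much. On this step itself 4.2 kcal/mol with the median added gives 7.0 kcal/mol, 1.0 kcal/mol from the 8.0 kcal/mol at ωB97M-V/def2-TZVP: within that allowance; with nothing added the two barriers lie 3.8 kcal/mol apart; this step is one of the 42 steps counted.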